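A: The forecaster could see the drawn reactant `C=C(C)C1(O)C(=O)C1N`, the drawn product `C=C(C)C(=O)/C(O)=C\N`, the list of changing bonds, and what was asked. No geometry of the saddle point and no energy was on view.

B: What do the drawings alone say?

A: With labels the step is `C=[C:5](C)[C:4]1(O)[C:2](=O)[CH:1]1N>>C=[C:5](C)[C:2](=O)/[C:4](O)=[CH:1]\N`. In the reactant C1, C2 and C4 make a three-membered ring. C2 is the carbonyl carbon, C1 bears the amino group, and C4 bears the hydroxyl group and the isopropenyl group through C5. Between the two drawings C2-C1 breaks, C4-C5 breaks and C2-C5 forms. C4-C1 rises to a double bond. The product is one open-chain molecule.

B: How did the reasoning go toward a barrier?

A: The forecaster reasoned that breaking the ring bond would put positive character on the carbon with the amino group. It reasoned that the nitrogen lone pair would steady that carbon. The forecaster thought the hydroxyl group and the emerging double bond should reduce the cost further. The forecaster judged the isopropenyl group to be a good migrating group. It also expected the opening of the small ring to give a strong driving force, and it expected a product much below the reactant. From all this the forecaster concluded that the barrier would be moderate.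

B: And for the geometry?

A: The forecaster expected the ring bond to be considerably stretched, because it thought the amino group would make that cleavage easy. It expected the bond from the ring carbon to the migrating carbon to be stretched less. For the position, the forecaster guessed a central transition state.

B: Now the saddle point itself. Where do the three bonds stand?

A: The reacting atoms form a ring of four atoms, and the calculation gives C2-C1 at 2.49 Å and C4-C5 at 2.01 Å and C2-C5 at 1.98 Å at the transition state. For the migrating carbon and its two neighbours, C4-C5 at the transition state, 2.01 Å, and C2-C5, 1.98 Å, are about the same.

B: Lengths are one measure. What about bond orders?

A: A word on definitions: bond orders are Wiberg bond orders in the IAO basis and charges are IAO charges, at B3LYP-D3(BJ)/def2-SVP on the data set's geometries. The calculation gives a bond order of 0.23 for C2-C1 at the transition state, a bond order of 0.37 for C4-C5 and a bond order of 0.40 for C2-C5. The remaining ring bond shows a bond order of 1.21 for C4-C1.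

B: How far has each bond changed?

A: In shares of the change: C2-C1 has made 78% of its change in bond order, and C4-C5 has made 63% of its change in bond order. For the new bond, C2-C5 has made 40% of its change in bond order. On the two bonds at C2: at the transition state, C2-C5 is less advanced than C2-C1. As an average, the three forming and breaking bonds have made 60% of their change in bond order on average at the transition state.

B: Did positive character appear on C1?

A: The calculation gives a charge of -0.29 e on C1 and a charge of 0.37 e on C2. The forecaster's guess of positive character on C1 does not hold.

B: Then the energies. Under which convention?

A: For what comes next, the level is B3LYP-D3/TZVP in the gas phase and the energies are given in electronic energy, unless something else is named; a barrier is counted from the reactant as the data set optimised it on its own. The saddle point and the energies, at B3LYP-D3/TZVP, come from the RGD1 data set, which assigned the saddle point to this reaction with a trained classifier and reports no path followed from it at a DFT level; ours, on the data set's geometries, are the bond orders and charges, at B3LYP-D3(BJ)/def2-SVP. The data set lists this step in the opposite direction: the side told here as the reactant is the one that it lists as the product, and the barrier told here is counted from the data set's own energies of the saddle point and of that side.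

B: How high is the climb?

A: The calculation gives a 62.2 kcal/mol barrier in electronic energy at B3LYP-D3/TZVP in the gas phase (above the reactant as the data set optimised it on its own).

B: And the two sides against each other?

A: The calculation gives a -41.7 kcal/mol reaction energy in electronic energy at B3LYP-D3/TZVP in the gas phase (between the molecules of the two sides, each as the data set optimised it on its own). For the way back it gives a 103.9 kcal/mol reverse barrier in electronic energy at B3LYP-D3/TZVP in the gas phase (above the product as the data set optimised it on its own).

B: Go through the verdicts, item by item. The barrier?

A: On the barrier: the blind forecast of 22.0 kcal/mol for the barrier in electronic energy at B3LYP-D3/TZVP in the gas phase (above the reactant as the data set optimised it on its own) lies 40.2 kcal/mol under the calculated value.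

B: The ring bond?

A: On C2-C1: the blind forecast of 2.10 Å for C2-C1 at the transition state is 0.39 Å shorter than the calculated value.

B: The bond to the migrating carbon?

A: On C4-C5: the forecast of 1.90 Å for C4-C5 is 0.11 Å shorter than the calculated value and counts as a hit.

B: And the position of the transition state?

A: On the position: the blind forecast that the transition state would be central does not hold: this is a late transition state.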